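Which bonds have to be made and broken in `C[C:4]#[N+:9][S-:6].CC[C:1](C=O)=[CH2:7]>>CC[C@@:1]1(C=O)[C:4](C)=[N:9][S:6][CH2:7]1`? Two bonds form, C4-C1 and S6-C7, and none breaks. C4-N9 drops from a triple to a double bond, and C1-C7 drops to a single bond.

What does each partner bring to these bonds? In `C[C:4]#[N+:9][S-:6]` a chain of three atoms runs from C4 through N9 to S6, with a methyl group on C4, a formal positive charge on N9 and a formal negative charge on S6. The two ends of the chain are C4 and S6. In `CC[C:1](C=O)=[CH2:7]` the double bond joins C1 and C7. C7 is a methylene end, and C1 carries an ethyl group and a formyl group.

Which end of the chain meets which carbon? As drawn, C4 bonds to C1, the carbon with the two substituents, and S6 bonds to the methylene carbon C7. Both new bonds form in the same step.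

What does that make of the atoms? The product `CC[C@@:1]1(C=O)[C:4](C)=[N:9][S:6][CH2:7]1` has a five-membered ring, which runs from C1 to C4, N9, S6 and C7 and back to C1. C4 keeps its methyl group and has a double bond to N9, S6 stands between N9 and C7, and C7 has become a ring methylene. The drawn product has no formal charges. The ethyl and formyl groups are untouched. C1 now has four different carbon neighbours, so it is a stereocentre, and the product is drawn as one enantiomer.

What shape has the saddle point between these structures? In the transition state the formyl group is s-trans to the reacting C1-C7 double bond.

How high is the barrier to this step?

Energies are electronic, at B3LYP-D3(BJ)/def2-SVP; the barrier is counted from the complex of the two partners; each number in a solvent rests on single points at the gas-phase geometries and is set against the gas phase; 0.5 kcal/mol or less counts as about the same. The calculation gives the step a barrier of 9.6 kcal/mol in the gas phase.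

The conductor-like model raises the barrier by 1.2 kcal/mol in acetonitrile and raises it by 0.6 kcal/mol in toluene. SMD raises the barrier by 1.5 kcal/mol in acetonitrile and raises it by 1.1 kcal/mol in toluene. Which of the two continuum models is used, the conductor-like one or SMD, moves the barrier by no more than 0.5 kcal/mol for either solvent.

By charge is meant the IAO charge. The labelled atoms are C4, N9 and S6 of the three-atom chain and C1 and C7 of the drawn double bond; at them C4-C1 and S6-C7 form, C4-N9 drops to a double bond and C1-C7 drops to a single bond. At the transition state the labelled atoms bear 0.15 e more charge, signs aside, than at the reactant end of the path. Take 100 steps computed alike whose labelled atoms bear over 0.10 e more charge, signs aside, at the transition state: acetonitrile in the conductor-like model lowers the barrier in 64 of them, leaves it about the same in 21 and raises it in 15; this step is among the 15 with the higher barrier; in SMD acetonitrile raises this step's barrier.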